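Across `O=[N+]([O-])c1cccc(-c2cc[c:4]([N+:6]#[C-:9])cc2)c1>>O=[N+]([O-])c1cccc(-c2cc[c:4]([C:9]#[N:6])cc2)c1`, C4-C9 forms and C4-N6 breaks.

The step drawn here, read from left to right, is a rearrangement of an isocyanide to a nitrile.

What is the molecule on the left? `[C-:9]#[N+:6][c:4]1ccc(-c2cccc([N+](=O)[O-])c2)cc1` consists of two benzene rings joined by a single carbon-carbon bond. One ring carries a nitro group meta to that link. The other ring carries an isocyano group para to the link, attached through its nitrogen: ring carbon C4 is bonded to N6, and N6 is triple-bonded to C9. As drawn, N6 has a formal plus charge and C9 a formal minus charge, and C9 has N6 as its sole partner.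

What is the molecule on the right? `[N:6]#[C:9][c:4]1ccc(-c2cccc([N+](=O)[O-])c2)cc1` is again a biaryl with a nitro group on one ring, and at C4 of the other ring it carries a cyano group, attached through its carbon. C9 is bonded to C4 and triple-bonded to N6. N6 is now the end atom of the group, with C9 as its sole partner, and neither atom has a formal charge.

Which bonds differ between the two sides? On the product side, C4-C9 is the new bond. C4-N6 is lost.

What sits at the reacting atoms? C4 is a benzene ring carbon with two ring carbons as neighbours, and each of those neighbours carries a hydrogen. C4, N6 and C9 carry no hydrogen on either side.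

Both levels are run on one set of geometries, from B3LYP-D3(BJ)/def2-SVP; a reaction energy is the difference between the reactant and the product, each at its lowest located minimum; the comparison is of electronic energies in the gas phase.

The reaction energy of this step is -19.2 kcal/mol at B3LYP-D3(BJ)/def2-SVP, -19.6 kcal/mol at ωB97M-V/def2-TZVP: a shift of -0.4 kcal/mol.

Over 192 counted steps of this class, the shift has a median of -0.5 kcal/mol, eight of ten from -0.6 kcal/mol to -0.3 kcal/mol; this step, one of those counted, lies inside that span.

On a further step of the class, take 0.5 kcal/mol off its reaction energy at B3LYP-D3(BJ)/def2-SVP to estimate the one at ωB97M-V/def2-TZVP, with a margin of 0.2 kcal/mol, as far as that span reaches from the median; the margin tells how well the one level can stand in for the other in this class, not how accurate either is.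

This step by the rule: -19.2 kcal/mol less 0.5 kcal/mol comes to -19.7 kcal/mol, against -19.6 kcal/mol at ωB97M-V/def2-TZVP; the difference, 0.1 kcal/mol, is inside the margin.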